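The step as drawn is `O=C1CC[N+:8](=[CH2:1])[N-:5]1.[CH:9]#[CH:4]>>O=C1CC[N:8]2[CH2:1][CH:9]=[CH:4][N:5]12`. The step drawn here, read from left to right, is a 1,3-dipolar cycloaddition of an azomethine imine to an alkyne. In `[CH2:1]=[N+:8]1CCC(=O)[N-:5]1`, C1 is a methylene end, double-bonded to N8, which carries the formal positive charge. N8 and N5 are neighbours in a five-membered ring, and N5, which carries the formal negative charge, is bonded to the carbonyl carbon of that ring. A ring methylene group sits on N8. The alkyne `[CH:9]#[CH:4]` has no substituent: C9 and C4 each bear one hydrogen. Two bonds form, C1-C9 and N5-C4. C1-N8 drops to a single bond, and C9-C4, triple in the alkyne, is a double bond in the product. The product `O=C1CC[N:8]2[CH2:1][CH:9]=[CH:4][N:5]12` holds a new five-membered ring of N8, C1, C9, C4 and N5, which shares both nitrogens with the original ring, and both nitrogens are formally neutral. Both barriers are electronic energies in the gas phase, counted from the separated molecules, on geometries from B3LYP-D3(BJ)/def2-SVP. +3.6 kcal/mol: by so much this step's barrier moves from B3LYP-D3(BJ)/def2-SVP, 5.5 kcal/mol, to B3LYP-D3(BJ)/def2-TZVP, 9.1 kcal/mol. Its class, 392 steps computed alike, has a median of +4.2 kcal/mol for that change, with eight of ten from +3.2 kcal/mol to +5.2 kcal/mol: this step lies inside that span. The class's median added to the barrier at B3LYP-D3(BJ)/def2-SVP estimates the barrier at B3LYP-D3(BJ)/def2-TZVP for a next step computed alike, 1.0 kcal/mol being the allowance: in the class itself that held for eight of ten or more of the steps. Left as it stands, this step's 5.5 kcal/mol at B3LYP-D3(BJ)/def2-SVP lies 3.6 kcal/mol from its barrier at B3LYP-D3(BJ)/def2-TZVP; the median puts the sum at 9.7 kcal/mol, a distance of 0.6 kcal/mol: within the allowance. This step is one of the 392 steps counted.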